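The question is which bonds change in the step `C[Si](C)(C)O[CH2:6][C:5][N:4](C)C>>C[Si](C)(C)O/[CH:6]=[CH:5]/[N:4](C)C`, and where this step stands in its class. H6-C5 has to be made and H6-C6 has to be broken. The step drawn here, read from left to right, is a 1,2-shift of hydrogen in a singlet carbene. The reactant, `C[N:4](C)[C:5][CH2:6]O[Si](C)(C)C`, is a neutral carbene. Its carbene centre is C5, a two-coordinate carbon bonded to N4 and to C6 and carrying no hydrogen. N4 carries two methyl groups. C6 is a methylene carbon: it bears H6, a second hydrogen and an oxygen, and that oxygen is joined to a trimethylsilyl group. The product, `C[N:4](C)/[CH:5]=[CH:6]/O[Si](C)(C)C`, is an alkene with a dimethylamino group on one end and a trimethylsilyloxy group on the other. H6 passes from C6 to the neighbouring carbon C5, which in the product holds N4, C6 and the former H6. On the product side C6 bears the oxygen and one hydrogen. C6-C5 rises to a double bond. As drawn, N4 and the oxygen lie on opposite sides of that double bond, the E arrangement. Only the level of the energy changes: the geometries are those of B3LYP-D3(BJ)/def2-SVP; a reaction energy is the difference between the reactant and the product, each at its lowest located minimum; electronic energies in the gas phase are used throughout. This step's reaction energy is -32.3 kcal/mol at B3LYP-D3(BJ)/def2-SVP and -28.1 kcal/mol at ωB97M-V/def2-TZVP; the shift is +4.2 kcal/mol. Over 117 counted steps of this class, the shift has a median of +3.7 kcal/mol, eight of ten from +2.6 kcal/mol to +5.4 kcal/mol; this step is among those counted and lies inside that span. On a further step of the class, the estimate of the reaction energy at ωB97M-V/def2-TZVP is the value at B3LYP-D3(BJ)/def2-SVP plus 3.7 kcal/mol, usually to within 1.7 kcal/mol, as far as that span reaches from the median; such a margin covers the move from one level to the other and says nothing of the error left at the second. Worked on this step, -32.3 kcal/mol plus 3.7 kcal/mol makes -28.6 kcal/mol; at ωB97M-V/def2-TZVP the calculation gives -28.1 kcal/mol, a gap of 0.5 kcal/mol, inside the margin.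

How often such an estimate holds was counted on some computed cases of the class; for further cases it may hold less often.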